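`CC(C)(C)[N+:8]([B-:4](Cl)(Cl)[CH2:5][CH:2]=[CH2:9])=[CH2:7]>>CC(C)(C)[N:8]([B:4](Cl)Cl)[CH2:7][CH2:9][CH:2]=[CH2:5]`

`Cl[B-:4](Cl)([CH2:5][CH:2]=[CH2:9])[N+:8](C1OCCO1)=[CH2:7]>>Cl[B:4](Cl)[N:8](C1OCCO1)[CH2:7][CH2:9][CH:2]=[CH2:5]`

Each of the two reactions drawn here, read from left to right, is a transfer of the allyl group from boron to the imine carbon within the adduct of an allylborane with an imine, over a ring of six, giving an aminoborane.

The single change between the two structures is the group on N8: the tert-butyl member carries a tert-butyl group there, bound through its quaternary carbon, and the 1,3-dioxolan-2-yl member carries a 1,3-dioxolan-2-yl group, bound through the ring carbon between the two oxygens. All else is common to both reactants. In each, B4, formally negative, holds two chlorines, the allyl group through C5, and N8; N8, formally positive, is doubly bonded to the methylene carbon C7. The allyl double bond lies between C2 and the terminal carbon C9. In both members C9-C7 forms and C5-B4 breaks. C2-C5 rises to a double bond, while C9-C2 and N8-C7 each drop to a single bond. The varied group stands on N8, a member of the ring of six made up of B4, C5, C2, C9, C7 and N8, and N8 is directly bonded to C7 and to B4, the atoms at which a bond forms and a bond breaks. The group itself lies outside that ring. Each product is a neutral aminoborane: N8 holds the unchanged group, B4 with its two chlorines, and a four-carbon chain with the atoms C7, C9, C2 and C5 in that sequence, ending in a terminal double bond.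

The kind of energy and the medium stay the same throughout: electronic energy, in the gas phase; either member's barrier starts from the reactant at its lowest located minimum; the energies at both levels rest on the geometries optimised at B3LYP-D3(BJ)/def2-SVP; a gap is called only where it is larger than 1.0 kcal/mol.

At B3LYP-D3(BJ)/def2-SVP, the tert-butyl member has a barrier of 7.9 kcal/mol and the 1,3-dioxolan-2-yl member one of 3.8 kcal/mol: the 1,3-dioxolan-2-yl member has the lower barrier, by 4.1 kcal/mol.

At B3LYP-D3(BJ)/def2-TZVP one finds a barrier of 9.8 kcal/mol for the tert-butyl member and of 5.3 kcal/mol for the 1,3-dioxolan-2-yl member; between the two lies a gap of 4.5 kcal/mol, the 1,3-dioxolan-2-yl member being the lower.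

Going from B3LYP-D3(BJ)/def2-SVP to B3LYP-D3(BJ)/def2-TZVP, the barrier of the tert-butyl member moves by +1.9 kcal/mol, that of the 1,3-dioxolan-2-yl member by +1.5 kcal/mol: the gap (the 1,3-dioxolan-2-yl member's barrier less the tert-butyl member's) goes from -4.1 kcal/mol to -4.5 kcal/mol and so moves by 0.4 kcal/mol.

Taking the counted pairs of the class together, 101 pairs of 97 reactions, barriers move by 1.5 kcal/mol in the median, gaps by 0.3 kcal/mol, each taken without its sign; in eight of ten pairs the gap moves by 0.5 kcal/mol at most; counted over the 71 pairs whose gap is called at B3LYP-D3(BJ)/def2-SVP: the same order at B3LYP-D3(BJ)/def2-TZVP in 66, the other order in none, too close to call in 5; this pair is among those counted.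

When a further pair of the class is taken up, what the gap is at B3LYP-D3(BJ)/def2-SVP serves as the estimate at B3LYP-D3(BJ)/def2-TZVP, and eight of ten stay within 0.5 kcal/mol of that; a single barrier is another matter: its median move, 1.5 kcal/mol, is at least twice the gap's, 0.3 kcal/mol; none of these numbers says how accurate either level is.

This pair's own move of the gap, 0.4 kcal/mol, lies within the 0.5 kcal/mol that covers eight cases of ten; and the order stands: the lower barrier is the 1,3-dioxolan-2-yl member's at B3LYP-D3(BJ)/def2-SVP and at B3LYP-D3(BJ)/def2-TZVP.

How often such an estimate holds was counted on some computed cases of the class; for further cases it may hold less often.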